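Which bonds have to be made and broken between the labelled atoms of `C[C:5](/[CH:7]=[N:1]/Cc1ccccc1)=[N+:8]=[N-:9]>>C[c:5]1[cH:7][n:1](Cc2ccccc2)[n:9][n:8]1`? The step drawn here, read from left to right, is a ring closure of an alpha-diazoimine to a 1,2,3-triazole. N1-N9 is the one bond to make, and no bond has to break outright. In the open chain, N1 is the imine nitrogen: it carries the benzyl group and is double-bonded to C7. N9 is the end nitrogen of the diazo group and has a formal negative charge, while its neighbour N8 has a formal positive charge. C7 carries one hydrogen and is joined by a single bond to C5, the diazo carbon, which also carries the methyl group. In the same step, N1-C7 and C5-N8 drop to single bonds and C7-C5 gains double-bond character. The product carries no formal charges. Its ring has five atoms, three of them nitrogen and two of them carbon. The benzyl group stands on a ring nitrogen, and the methyl group stands on a ring carbon. A solvent model enters by single points alone, on the geometries optimised in the gas phase; the level is B3LYP-D3(BJ)/def2-SVP throughout, and the kind of energy is electronic; each barrier stands above the reactant at its lowest located minimum. In a conductor-like polarizable continuum model of acetonitrile this step's barrier is 10.0 kcal/mol; in the SMD (solvation model based on density) continuum model of acetonitrile it is 9.8 kcal/mol: the change of model shifts the barrier by -0.2 kcal/mol. Looking at all 92 counted steps of this class, this change of model moves the barrier by -0.6 kcal/mol in the median; -0.7 kcal/mol to -0.4 kcal/mol covers eight of ten steps; this step is one of the counted; it lies above that span. Turning to a further step of this class, take 0.6 kcal/mol off its barrier in the conductor-like model of acetonitrile to estimate the one in the SMD model of acetonitrile; the margin that goes with the estimate is 0.2 kcal/mol, the farthest that the span runs from its median; the margin tells how well the one model's barrier can stand in for the other's, nothing on either model's accuracy. This step's barrier by the rule is 10.0 kcal/mol less 0.6 kcal/mol, which is 9.4 kcal/mol, while the SMD model of acetonitrile gives 9.8 kcal/mol; the two lie 0.4 kcal/mol apart, outside the margin; without the 0.6 kcal/mol of the rule the gap is 0.2 kcal/mol, the smaller of the two: here the 0.6 kcal/mol takes the estimate further off.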